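A blind forecaster would have the structures, the bonds that change, the level and the medium in hand, and would have no number of the calculation. As drawn, the reaction is `CC[C@@:2]1(C2CCC2)[CH2:7][C:3](=O)[O:1]1>>CC[C:2](C1CCC1)=[O:1].O=[C:3]=[CH2:7]`. The lactone `CC[C@@:2]1(C2CCC2)[CH2:7][C:3](=O)[O:1]1` has a four-membered ring. C2 bears an ethyl group and a cyclobutyl group and is bonded to O1 and C7, while C3 bears the carbonyl oxygen and is bonded to O1 and C7. The products are the ketone `CC[C:2](=[O:1])C1CCC1` and `[CH2:7]=[C:3]=O`. C7-C2 and O1-C3 break, C7-C3 rises to a double bond, and C2-O1 rises to a double bond.

As drawn, from left to right, this step is a [2+2] cycloreversion of a beta-lactone to a ketene and a carbonyl compound.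

The forecaster reasoned that stretching C7-C2 would place positive character on C2, and it expected the two alkyl groups and above all the lone pair of O1 to stabilise that centre. The negative character left on C7 should spread onto the carbonyl oxygen at C3. Stretching O1-C3 would instead create a positive centre at C3 next to a negative oxygen, and the forecaster judged that far less comfortable. The forecaster concluded that C7-C2 should be much the longer bond at the transition state, and it expected O1-C3 to be stretched modestly and to keep much of its bonding. The forecaster judged ketene to be a high-energy fragment, and it thought that the opening of the ring would give back too little to repay the two sigma bonds lost. It reasoned that the step should be strongly endothermic, and it expected a barrier to match. The forecaster argued that this climb would push the transition state toward the products, and it thought that the lagging O1-C3 bond would keep part of the ring intact. It expected a central transition state.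

The calculation now speaks to each of these points, energies first. For the energies that follow, barriers are counted from the minimum at the reactant end of the path; unless something else is named they are given in electronic energy with zero-point energy, in the gas phase, at ωB97X-D/def2-SVP//B3LYP-D3(BJ)/def2-SVP. The energy balance of the step is a reaction energy of 24.0 kcal/mol in electronic energy with zero-point energy between the minima at the two ends of the path at ωB97X-D/def2-SVP//B3LYP-D3(BJ)/def2-SVP in the gas phase. The barrier comes next. Going from the gas phase to the SMD (solvation model based on density) continuum model of acetonitrile at B3LYP-D3(BJ)/def2-SVP, in electronic energy, moves the barrier, counted from the reactant at its lowest located minimum, by 0.6 kcal/mol, which counts as about the same. Going from the gas phase to the SMD (solvation model based on density) continuum model of toluene at B3LYP-D3(BJ)/def2-SVP, in electronic energy, moves the barrier, counted from the reactant at its lowest located minimum, by 0.5 kcal/mol, which counts as about the same. The height of the barrier across the functionals is the next question. With the saddle point and the minima on both sides kept as optimised at B3LYP-D3(BJ)/def2-SVP, the barrier in electronic energy with zero-point energy above the minimum at the reactant end of the path in the gas phase comes to 47.5 kcal/mol at B3LYP-D3(BJ)/def2-SVP, 52.1 kcal/mol at M06-2X/6-311+G(d,p), 50.5 kcal/mol at PBE0-D3(BJ)/def2-TZVP, 52.1 kcal/mol at ωB97M-V/def2-TZVP and 56.2 kcal/mol at ωB97X-D/def2-SVP. The blind forecast of 56.0 kcal/mol for the barrier in electronic energy with zero-point energy above the minimum at the reactant end of the path at ωB97X-D/def2-SVP//B3LYP-D3(BJ)/def2-SVP in the gas phase was 0.2 kcal/mol too low, which counts as a hit.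

Geometry comes next, one breaking bond at a time. The bond from C7 to C2 runs from a C7-C2 distance of 1.55 Å at the reactant end of the path to a C7-C2 distance of 2.36 Å at the transition state. The forecast of 2.25 Å for C7-C2 was 0.11 Å too short, which counts as a hit. The bond from O1 to C3 runs from an O1-C3 distance of 1.37 Å at the reactant end of the path to an O1-C3 distance of 1.68 Å at the transition state. The forecast of 1.85 Å for O1-C3 was 0.17 Å too long. The motion across the top of the barrier appears as a single imaginary frequency of 450i cm-1. Of the stretching of the two breaking bonds in the imaginary mode, C7-C2 makes up 41%. The path has a single stage.

The electronic structure of the saddle point remains to be described. Here the charges are IAO charges and the bond orders are of Wiberg's kind, in the IAO basis, at B3LYP-D3(BJ)/def2-SVP. The two breaking bonds show a C7-C2 bond order of 0.30 at the transition state and an O1-C3 bond order of 0.54. The two bonds gaining order show a C7-C3 bond order of 1.39 and a C2-O1 bond order of 1.33. For the atoms of the ring, the calculation assigns a charge of 0.23 e on C2 at the reactant end of the path and a charge of 0.37 e on C2 at the transition state. The partner of that carbon carries a charge of -0.34 e on C7 at the reactant end of the path and a charge of -0.49 e on C7 at the transition state. The oxygen of the ring has a charge of -0.38 e on O1 at the reactant end of the path and a charge of -0.39 e on O1 at the transition state. The carbonyl carbon has a charge of 0.53 e on C3 at the reactant end of the path and a charge of 0.46 e on C3 at the transition state. Progress along the path can be put in figures as well. C7-C2 has made 70% of its change in bond order, and O1-C3 has made 49% of its change in bond order. On average the two breaking bonds stand at 60% of their change in bond order. The blind forecast that the transition state would be central holds: the saddle point is central.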